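`N#Cc1cccc([C@H:7]2[CH2:8][C@@H:3]3[CH:2]=[CH:10][C@H:9]2[CH:1]=[CH:4]3)c1>>N#Cc1cccc([CH:7]=[CH2:8])c1.[cH:3]1[cH:2][cH:10][cH:9][cH:1][cH:4]1`

`N#CC[C@@H:7]1[CH2:8][C@H:3]2[CH:2]=[CH:10][C@@H:9]1[CH:1]=[CH:4]2>>N#CC[CH:7]=[CH2:8].[cH:3]1[cH:2][cH:10][cH:9][cH:1][cH:4]1`

The two reactions drawn here belong to one class: read from left to right, each is a retro-Diels-Alder loss of an alkene from a bicyclooctadiene to an arene.

Same in both: a bicyclic core of eight carbons. The bridgeheads are C3 and C9, and three bridges of two carbons each run between them: C2 and C10, joined by a double bond; C4 and C1, joined by a double bond; and C8 and C7, joined by a single bond, with C8 a methylene attached to C3 and C7 a methine attached to C9.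

Same bond changes too. C3-C8 and C9-C7 break, and no new bond forms between atoms that were apart. C7-C8 rises to a double bond. The six atoms C3, C2, C10, C9, C1 and C4 make up the benzene ring: C3-C2, C3-C4, C10-C9 and C9-C1 gain double-bond character, and C2-C10 and C1-C4, drawn double in the reactant, become ring bonds of the benzene.

The one group that differs sits on C7, itself a reacting atom: C7 belongs to the breaking bond C9-C7 and to the new double bond. In the 3-cyanophenyl member, C7 carries a benzene ring with a cyano group meta to the point of attachment. In the cyanomethyl member, C7 carries a methylene bearing a cyano group.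

Benzene comes off in both. The other product is the alkene of C7 and C8, still bearing the group: a styrene with the meta cyano group from the 3-cyanophenyl member, allyl cyanide from the cyanomethyl member.

At 1.0 kcal/mol or less a gap counts as too close to call; the kind of energy and the medium stay the same throughout: electronic energy, in the gas phase; for either member a barrier is the height above the reactant at its lowest located minimum; both levels use one set of geometries, optimised at B3LYP-D3(BJ)/def2-SVP.

The 3-cyanophenyl member's barrier stands at 27.9 kcal/mol and the cyanomethyl member's at 32.5 kcal/mol at M06-2X/def2-TZVP: the two lie 4.6 kcal/mol apart, and the 3-cyanophenyl member has the lower barrier.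

At ωB97M-V/def2-TZVP the calculation gives 31.7 kcal/mol for the 3-cyanophenyl member and 35.6 kcal/mol for the cyanomethyl member, a gap of 3.9 kcal/mol with the 3-cyanophenyl member as the lower.

With the change of level the 3-cyanophenyl member's barrier moves by +3.8 kcal/mol and the cyanomethyl member's by +3.1 kcal/mol; with its sign, as the cyanomethyl member's barrier less the 3-cyanophenyl member's, the gap reads +4.6 kcal/mol and then +3.9 kcal/mol: a move of 0.7 kcal/mol.

Among 130 counted pairs that 110 reactions of the class form, a single barrier moves by a median of 3.2 kcal/mol, the gap of a pair by a median of 0.1 kcal/mol, signs left aside; eight of ten gaps stay within 0.3 kcal/mol; where the gap is called at M06-2X/def2-TZVP, in 61 pairs, the order holds at ωB97M-V/def2-TZVP in 58, turns in none and is too close to call in 3; this pair is among those counted.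

As for a further pair of this class, what the gap is at M06-2X/def2-TZVP serves as the estimate at ωB97M-V/def2-TZVP, and eight of ten stay within 0.3 kcal/mol of that; a single barrier is another matter: its median move, 3.2 kcal/mol, is at least twice the gap's, 0.1 kcal/mol; these numbers leave aside how near either level comes to the truth.

This pair's gap moves by 0.7 kcal/mol, beyond the allowance of 0.3 kcal/mol; and the order stands: the lower barrier is the 3-cyanophenyl member's at M06-2X/def2-TZVP and at ωB97M-V/def2-TZVP.

How often such an estimate holds was counted on some computed cases of the class; for further cases it may hold less often.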